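Bonds to make and break in `C[C:2]1=[CH:3][CH2:6][CH:11]=[C:1](C(=O)C(F)(F)F)[CH2:10]1>>C[c:2]1[cH:3][cH:6][cH:11][c:1](C(=O)C(F)(F)F)[cH:10]1.[H][H]`: H6-H10 forms, H6-C6 breaks, C10-H10 breaks. The step drawn here, read from left to right, is a loss of dihydrogen from a cyclohexa-1,4-diene to an arene. The reactant `C[C:2]1=[CH:3][CH2:6][CH:11]=[C:1](C(=O)C(F)(F)F)[CH2:10]1` is a six-membered carbon ring with two methylene carbons, C6 and C10, each carrying two hydrogens as drawn. H6 is one of the pair on C6, and H10 is one of the pair on C10, so the two hydrogens that pair up start on different ring carbons. Going round the ring, C6 connects to C10 through C3 and C2 on one side and through C11 and C1 on the other. C3-C2 and C1-C11 are drawn as double bonds. The neighbours of C6 are C3 and C11, each bearing one hydrogen. The neighbours of C10 are C2, bearing the methyl group, and C1, bearing the trifluoroacetyl group. New in the product `C[c:2]1[cH:3][cH:6][cH:11][c:1](C(=O)C(F)(F)F)[cH:10]1` is the arene ring, in which C6 and C10 each bear one hydrogen. H6 and H10 end up as `[H][H]`. Electronic energies in the gas phase, barriers from the reactant at its lowest located minimum; both levels on geometries from B3LYP-D3(BJ)/def2-SVP. Between B3LYP-D3(BJ)/def2-SVP and B3LYP-D3(BJ)/def2-TZVP this step's barrier moves by +0.6 kcal/mol: from 46.5 kcal/mol to 47.1 kcal/mol. Eight of ten of the 100 steps of its class computed alike show a move between +0.2 kcal/mol and +0.6 kcal/mol, with a median of +0.4 kcal/mol: this step lies at the upper edge of that span. What carries over to a next step computed alike is the barrier at B3LYP-D3(BJ)/def2-SVP plus the class's median, with an allowance of 0.2 kcal/mol, as an estimate of the barrier at B3LYP-D3(BJ)/def2-TZVP: it held in eight of ten or more of these steps. With nothing added this step's barriers at B3LYP-D3(BJ)/def2-SVP and at B3LYP-D3(BJ)/def2-TZVP lie 0.6 kcal/mol apart; the sum with the median, 46.9 kcal/mol, is 0.2 kcal/mol off, within the allowance. The 100 steps counted include this step.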